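Which groups sit on the reacting atoms? The drawing has to answer that: `Oc1c(C(c2c(OC[CH:2]=[CH2:5])[c:6]cc(c2O)CC=C(C)C)=O)c2[C@@H]([C@@H](C(C)C)COc2c(C)c1)O>>c1[c:6]2[C@@H:2]([CH2:5])COc2c(C(c2c(O)cc(c3c2[C@H](O)[C@@H](C(C)C)CO3)C)=O)c(O)c1CC=C(C)C`. C6 is a ring carbon with an open valence, and its ring neighbour carries the allyl ether oxygen. The next ring carbon along carries the ketone. C2 is the inner alkene carbon of the allyl group, and C5 is its terminal methylene. The change drawn is an attack of an aryl radical on an allyl group that makes a five-membered ring. Two bonds change: C2-C6 forms, and C5-C2 becomes single.

What could be foreseen from the structures alone? The forecaster reasoned that the radical at C6 was very reactive because its unpaired electron lay in an in-plane orbital. It reasoned that the new carbon-carbon bond was much stronger than the pi bond lost. The forecaster concluded that the transition state should be early. It argued that an early transition state should leave C2-C6 long. The forecaster judged that few rotors would be frozen because the tether was short. The forecaster expected the lost rotational freedom of the allyl chain to add to the barrier in free energy.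

Those are arguments, and lengths have to be checked. What does the alkene bond look like before any change? The reactant has C5-C2 measuring 1.32 Å at the path's start. And how far apart are the reacting atoms at the transition state? The saddle point has C2-C6 measuring 2.34 Å in the transition state, with a C5-C2 separation of 1.34 Å in the transition structure. The forecast of 2.30 Å for C2-C6 proved 0.04 Å too short. What remains in the product? That structure has C2-C6 of length 1.52 Å at the product end of the path, with a C5-C2 distance of 1.48 Å at the path's product end.

How high is the climb? For that question, counting starts at the minimum on the reactant side, with gas-phase free energy (low modes after Grimme, 298 K, 1 atm). OrbMol v2 (a neural network potential) produced both energies and geometries. This step has a barrier that comes to 2.8 kcal/mol. The blind guess of 6.0 kcal/mol for the barrier turned out 3.2 kcal/mol too high. And where does the step finish? The calculation puts it at a reaction energy that comes to -34.8 kcal/mol from the first minimum to the last. The barrier belongs to one initial conformer. The potential stands in for ωB97M-V with def2-TZVPD.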